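Read the groups off the drawing of `C[n:3]1[n:5][n:6][c:1](-c2ccc(-c3cccc(F)c3)cc2)[n:9]1>>C[N-:3][N+:9]#[C:1]c1ccc(-c2cccc(F)c2)cc1.[N:5]#[N:6]`: a methyl group sits on N3, and a para-substituted phenyl ring sits on C1. As drawn, from left to right, this step is a loss of dinitrogen from a 2,5-disubstituted tetrazole to a nitrile imine. The reactant `C[n:3]1[n:5][n:6][c:1](-c2ccc(-c3cccc(F)c3)cc2)[n:9]1` has a five-membered ring of four nitrogens and one carbon. Going round it from N3, the atoms run N5, N6, C1, N9, and N9 is bonded back to N3. The two substituents thus stand on ring atoms separated by N9 on one side and by N5 and N6 on the other. N9 carries no group, and neither do N5 and N6. The aryl group on C1 is a benzene ring joined at its para position to a second benzene ring, and that outer ring has a fluorine meta to the link between the two rings. None of the aryl atoms carries a label: the fluorine and both benzene rings stand apart from the reacting atoms and are unchanged in the drawn product. Two ring bonds break: C1-N6 and N3-N5. That cuts the ring into two fragments, one holding N5 and N6, the other holding C1, N9 and N3. N5 and N6 leave as `[N:5]#[N:6]`, with N5-N6 drawn as a triple bond. The other fragment is the open chain `C[N-:3][N+:9]#[C:1]c1ccc(-c2cccc(F)c2)cc1`. It has a triple bond C1-N9, N9 carries a formal positive charge, and N3 carries a formal negative charge along with its methyl group. C1 keeps its aryl group. Both barriers are electronic energies in the gas phase, counted from the reactant at its lowest located minimum, on geometries from B3LYP-D3(BJ)/def2-SVP. Between B3LYP-D3(BJ)/def2-SVP and B3LYP-D3(BJ)/def2-TZVP this step's barrier moves by -3.6 kcal/mol: from 44.0 kcal/mol to 40.4 kcal/mol. For that change the class's median is -3.5 kcal/mol over 171 steps computed alike; eight of ten lie between -3.8 kcal/mol and -3.1 kcal/mol; this step lies inside that span. The barrier at B3LYP-D3(BJ)/def2-SVP with the class's median added came within 0.4 kcal/mol of the barrier at B3LYP-D3(BJ)/def2-TZVP in eight of ten or more of these steps: allow for as much on a next step of the class. On this step itself 44.0 kcal/mol with the median added gives 40.5 kcal/mol, 0.1 kcal/mol from the 40.4 kcal/mol at B3LYP-D3(BJ)/def2-TZVP: within that allowance; taken as it is, the barrier at B3LYP-D3(BJ)/def2-SVP misses that at B3LYP-D3(BJ)/def2-TZVP by 3.6 kcal/mol; this step is itself among the 171 steps counted.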